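`CO[C:8](C)=[C:4]=O.COCC[CH:6]=[O:2]>>COCC[C@H:6]1[C@@:8](C)(OC)[C:4](=O)[O:2]1`

`CO[C:8](C)=[C:4]=O.FC[CH:6]=[O:2]>>CO[C@:8]1(C)[C:4](=O)[O:2][C@@H:6]1CF`

As drawn, from left to right, either reaction is a [2+2] cycloaddition of a ketene with a carbonyl compound to a beta-lactone.

The single change sits in the aldehyde: the methoxymethyl member has a methoxymethyl group on the methylene carbon next to C6, and the fluoro member has a fluoro group on that carbon. This methylene carbon is bonded to C6 and neither gains nor loses a bond itself, and the changed group is attached to it. Everything else about the reacting parts is shared. Both members use the same ketene, which carries a methyl group and a methoxy group on C8, with C4 between C8 and the ketene oxygen. In each aldehyde, C6 holds a hydrogen and is double-bonded to O2. Two bonds form in both reactions: C8-C6 and C4-O2. C8-C4 drops to a single bond, and C6-O2 drops to a single bond. Each product is a four-membered lactone ring. Its ring atoms are C8, C4, O2 and C6: C4 is the lactone carbonyl carbon, C8 holds the methyl and methoxy groups, and C6 holds a hydrogen and the side chain. That side chain is a methoxyethyl group in the methoxymethyl member and a fluoromethyl group in the fluoro member.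

The numbers compared are electronic energies at B3LYP-D3(BJ)/def2-SVP; each structure is the one optimised in the gas phase, with the solvent model added by a single-point calculation; the two barriers have the same kind of zero: the separated molecules; two barriers that lie 1.0 kcal/mol or less apart count as too close to call. The barriers in the gas phase are 14.4 kcal/mol for the methoxymethyl member and 13.1 kcal/mol for the fluoro member, a gap of 1.3 kcal/mol with the fluoro member as the lower. The methoxymethyl member comes to a barrier of 13.5 kcal/mol in a conductor-like polarizable continuum model of acetonitrile, the fluoro member to one of 13.9 kcal/mol: 0.4 kcal/mol apart, and so too close to call. Set against the gas phase, the conductor-like model of acetonitrile moves the methoxymethyl member's barrier by -0.9 kcal/mol and the fluoro member's by +0.8 kcal/mol; with its sign, as the fluoro member's barrier less the methoxymethyl member's, the gap reads -1.3 kcal/mol and then +0.4 kcal/mol: a move of 1.7 kcal/mol. Taking the counted pairs of the class together, 455 pairs of 355 reactions, a gap moves by 0.7 kcal/mol in the median where a barrier moves by 0.9 kcal/mol (sizes alone), and by 1.5 kcal/mol or less in eight pairs of ten; of the 332 pairs whose gap is called in the gas phase, the order in the conductor-like model of acetonitrile is the same in 306, the reverse in 5 and too close to call in 21; the count takes in this pair too. When a further pair of the class is taken up, the estimate of the gap in the conductor-like model of acetonitrile is the gap in the gas phase, to within 1.5 kcal/mol in eight cases of ten; a barrier by itself moves by 0.9 kcal/mol in the median, more than a gap (0.7 kcal/mol) but less than twice as far; these numbers leave aside how near the continuum model comes to the truth. The gap of this pair moves by 1.7 kcal/mol, which lies beyond the 1.5 kcal/mol that covers eight cases of ten; the pair's order, called in the gas phase, comes too close to call in the conductor-like model of acetonitrile.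

How often such an estimate holds was counted on some computed cases of the class; for further cases it may hold less often.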